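Let us start with what is drawn. The diene `[CH2:6]=[CH:3][C:4](=[CH2:5])F` carries a fluorine on C4, an inner carbon, and its two methylene ends are C5 and C6. The alkene `C/[CH:2]=[CH:9]/C#N` has a methyl group on C2 and a cyano group on C9. Two new bonds are needed for the product `C[C@H:2]1[CH2:5][C:4](F)=[CH:3][CH2:6][C@@H:9]1C#N`: C6-C9 forms and C5-C2 forms. C6-C3, C4-C5 and C9-C2 each drop to a single bond, while C3-C4 rises to a double bond that keeps the fluorine. The reacting atoms make a ring of six at the transition state, and its shape is endo.

What would one say with no computer at hand? The forecaster reasoned that the cyano group should ease the climb relative to a plain alkene. It reasoned that the methyl group on the other alkene carbon would take part of that help back. The forecaster thought the fluorine would add slightly to the cost of bringing the diene into its reactive shape. For the reaction energy it reasoned that two pi bonds are traded for two sigma bonds, so the step should release a good deal of energy, and that the substituents would trim this only slightly.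

Now we need a convention: unless something else is named, an energy here is an electronic energy at ωB97M-V/def2-TZVP on geometries from B3LYP-D3(BJ)/def2-SVP in the gas phase, and a barrier is counted from the separated molecules. For our saddle point the calculation gives a 23.0 kcal/mol barrier in electronic energy above the separated molecules at ωB97M-V/def2-TZVP//B3LYP-D3(BJ)/def2-SVP in the gas phase. On the height of that climb, the blind forecast of 24.0 kcal/mol for the barrier in electronic energy above the separated molecules at ωB97M-V/def2-TZVP//B3LYP-D3(BJ)/def2-SVP in the gas phase came out 1.0 kcal/mol too high, which counts as a hit. The other side of the step shows a reaction energy in electronic energy between the separate, relaxed molecules of the two sides at ωB97M-V/def2-TZVP//B3LYP-D3(BJ)/def2-SVP in the gas phase that comes to -45.9 kcal/mol. The blind forecast of -38.0 kcal/mol for the reaction energy in electronic energy between the separate, relaxed molecules of the two sides at ωB97M-V/def2-TZVP//B3LYP-D3(BJ)/def2-SVP in the gas phase came out 7.9 kcal/mol too high.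

From where do we count? The two partners can meet in a complex, and from there we find a 24.1 kcal/mol barrier in electronic energy above the complex of the two partners at ωB97M-V/def2-TZVP//B3LYP-D3(BJ)/def2-SVP in the gas phase. At the geometry's own level, counted from the complex of the two partners the barrier in electronic energy at B3LYP-D3(BJ)/def2-SVP in the gas phase is 2.6 kcal/mol higher than counted from the separated molecules. One caution: in a basis of this size each partner borrows the other's basis functions once the two are close, which lowers the complex and the transition state by a few kcal/mol against the separated molecules (basis-set superposition).

Next we keep the geometries and change the level: with the saddle point and the minima on both sides kept as optimised at B3LYP-D3(BJ)/def2-SVP, the barrier in electronic energy above the separated molecules in the gas phase comes to 17.0 kcal/mol at B3LYP-D3(BJ)/def2-SVP, 22.2 kcal/mol at M06-2X/def2-TZVP, 15.2 kcal/mol at PBE0-D3(BJ)/def2-SVP and 23.0 kcal/mol at ωB97M-V/def2-TZVP. Against the geometry's own level, in electronic energy in the gas phase, the change from B3LYP-D3(BJ)/def2-SVP to M06-2X/def2-TZVP//B3LYP-D3(BJ)/def2-SVP raises the barrier, counted from the separated molecules, by 5.2 kcal/mol. For the remaining functional, in electronic energy in the gas phase, the change from B3LYP-D3(BJ)/def2-SVP to PBE0-D3(BJ)/def2-SVP//B3LYP-D3(BJ)/def2-SVP lowers the barrier, counted from the separated molecules, by 1.8 kcal/mol.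

That leaves the medium. For the first continuum, going from the gas phase to a conductor-like polarizable continuum model of toluene at B3LYP-D3(BJ)/def2-SVP, in electronic energy, moves the barrier, counted from the separated molecules, by 0.2 kcal/mol, which counts as about the same. With the second one, going from the gas phase to a conductor-like polarizable continuum model of acetonitrile at B3LYP-D3(BJ)/def2-SVP, in electronic energy, moves the barrier, counted from the separated molecules, by 0.5 kcal/mol, which counts as about the same.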